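In the reaction `c1ccc(-[c:7]2nc[cH:4][n:9][n:1]2)cc1.C[C:8]#[CH:3]>>C[c:8]1[cH:4]cn[c:7](-c2ccccc2)[cH:3]1.[N:9]#[N:1]`, a phenyl group sits on C7 of the triazine ring, a hydrogen sits on C4 across the ring from it, a methyl group sits on C8 of the alkyne, and a hydrogen sits on the alkyne's terminal carbon, C3. As drawn, from left to right, this step is a Diels-Alder reaction of a triazine or pyridazine with an alkyne in which dinitrogen leaves in the same kinetic step. From the saddle point the path followed at this level leads down to the aromatic ring and dinitrogen and passes the bicyclic adduct's geometry without stopping at a minimum.

The left side holds two molecules. The first is a phenyl-substituted triazine, a six-membered ring of three nitrogen atoms and three carbon atoms. From C7, one way round this ring passes through N1 and N9 to C4; the other way passes through an unlabelled nitrogen and an unlabelled carbon bearing hydrogen to C4. The second molecule is propyne, whose triple bond is C3-C8. The right side also holds two molecules. One is dinitrogen, and the other is a pyridine bearing a methyl group and a phenyl group. This pyridine is a six-membered ring of one nitrogen atom and five carbon atoms. C7-C3 and C4-C8 are the new bonds: the hydrogen-bearing alkyne carbon C3 joins the phenyl-bearing C7, and the methyl-bearing C8 joins the hydrogen-bearing C4. C7-N1 and N9-C4 are lost, and N1 and N9 leave the ring as dinitrogen, where N1-N9 is a triple bond. In the pyridine, C3-C8 is a ring bond, with C3 lying between C7 and C8. C7 is bonded to the ring nitrogen, and C4 lies between C8 and the unlabelled carbon.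

The energies are electronic, in the gas phase; each reaction energy is taken between the separate, relaxed molecules of the two sides; the geometries come from B3LYP-D3(BJ)/def2-SVP and stay the same at both levels. For this step the calculation gives a reaction energy of -92.4 kcal/mol at B3LYP/def2-SVP and of -95.2 kcal/mol at B3LYP-D3(BJ)/def2-SVP; the shift is -2.8 kcal/mol. For this class (156 counted steps), the same change of level shifts the reaction energy by -3.9 kcal/mol in the median, by -5.6 kcal/mol to -2.8 kcal/mol in eight of ten; this step, one of those counted, lies at the upper end of that span. On a further step of the class, its reaction energy at B3LYP/def2-SVP less 3.9 kcal/mol stands for the one at B3LYP-D3(BJ)/def2-SVP; 1.7 kcal/mol is the margin (how far that span reaches from its median); what the margin covers is the shift's spread among the counted steps, not the error of either level. Applied to this step, the rule turns -92.4 kcal/mol into -96.3 kcal/mol (less 3.9 kcal/mol); at B3LYP-D3(BJ)/def2-SVP the calculation gives -95.2 kcal/mol; the difference, 1.1 kcal/mol, is inside the margin.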